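`COC/[N:7]=[CH:6]/[CH:1]=[N+:5]=[N-:4]`

Notes to self on this ring closure. N7 carries the methoxymethyl group and is double-bonded to C6. C6 and C1 each hold one hydrogen. C1 is the carbon of the diazo group, with N5 in the middle of that unit and N4 at its end. N5 has the formal plus charge and N4 the formal minus charge. Here is the step: `COC/[N:7]=[CH:6]/[CH:1]=[N+:5]=[N-:4]>>COC[n:7]1[cH:6][cH:1][n:5][n:4]1`. As drawn, from left to right, this step is a ring closure of an alpha-diazoimine to a 1,2,3-triazole. The new bond is N7-N4, and it closes a ring. The drawn product has a five-membered ring with three adjacent nitrogens.

The forecaster expected part of the barrier to be the conformational cost of reaching a cisoid chain from a more open lowest minimum. It reasoned that N4 and N7 would already be held close in that chain. The forecaster thought the closure should be electronically well matched, with N4 nucleophilic and N7 offering its lone pair, but it was mistaken about N4, which is the electrophilic end of the diazo group. The forecaster judged that the methoxymethyl group should neither raise nor lower the barrier much. For the whole step, the forecaster reasoned that the product would gain an aromatic ring and would give up a high-energy diazo unit with charge separation. It expected the lost conjugation of the open chain to count for less, and it expected the substituent on N7 to change nothing here.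

Now the barrier itself. The level is ωB97M-V/def2-TZVP//B3LYP-D3(BJ)/def2-SVP in the gas phase and the energies are given in electronic energy, unless something else is named; a barrier is counted from the reactant at its lowest located minimum. The calculation finds a 9.8 kcal/mol barrier in electronic energy above the reactant at its lowest located minimum at ωB97M-V/def2-TZVP//B3LYP-D3(BJ)/def2-SVP in the gas phase. On the height of the climb, the blind forecast of 14.0 kcal/mol for the barrier in electronic energy above the reactant at its lowest located minimum at ωB97M-V/def2-TZVP//B3LYP-D3(BJ)/def2-SVP in the gas phase lies 4.2 kcal/mol over the calculated value.

Next, the same saddle point under other methods. Across them, the barrier in electronic energy above the reactant at its lowest located minimum in the gas phase, always with the saddle point and the minima on both sides as optimised at B3LYP-D3(BJ)/def2-SVP, comes to 8.1 kcal/mol at B3LYP-D3(BJ)/def2-SVP, 11.6 kcal/mol at M06-2X/6-311+G(d,p), 12.4 kcal/mol at M06-2X/def2-TZVP, 9.9 kcal/mol at ωB97X-D/6-311+G(d,p) and 9.8 kcal/mol at ωB97M-V/def2-TZVP. I also want each shift written out against the method of the geometry. First, set against B3LYP-D3(BJ)/def2-SVP, M06-2X/6-311+G(d,p)//B3LYP-D3(BJ)/def2-SVP raises the barrier, counted from the reactant at its lowest located minimum, by 3.5 kcal/mol, both in electronic energy in the gas phase. Next, set against B3LYP-D3(BJ)/def2-SVP, M06-2X/def2-TZVP//B3LYP-D3(BJ)/def2-SVP raises the barrier, counted from the reactant at its lowest located minimum, by 4.3 kcal/mol, both in electronic energy in the gas phase. Third, set against B3LYP-D3(BJ)/def2-SVP, ωB97X-D/6-311+G(d,p)//B3LYP-D3(BJ)/def2-SVP raises the barrier, counted from the reactant at its lowest located minimum, by 1.9 kcal/mol, both in electronic energy in the gas phase.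

Continuum solvent goes in at the end of these notes. For acetonitrile, going from the gas phase to a conductor-like polarizable continuum model of acetonitrile at B3LYP-D3(BJ)/def2-SVP, in electronic energy, moves the barrier, counted from the reactant at its lowest located minimum, by 0.7 kcal/mol, which counts as about the same. With the second acetonitrile model, going from the gas phase to the SMD (solvation model based on density) continuum model of acetonitrile at B3LYP-D3(BJ)/def2-SVP, in electronic energy, moves the barrier, counted from the reactant at its lowest located minimum, by 0.1 kcal/mol, which counts as about the same. For toluene, going from the gas phase to a conductor-like polarizable continuum model of toluene at B3LYP-D3(BJ)/def2-SVP, in electronic energy, moves the barrier, counted from the reactant at its lowest located minimum, by 0.4 kcal/mol, which counts as about the same. With the second toluene model, going from the gas phase to the SMD (solvation model based on density) continuum model of toluene at B3LYP-D3(BJ)/def2-SVP, in electronic energy, moves the barrier, counted from the reactant at its lowest located minimum, by 0.4 kcal/mol, which counts as about the same.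

Now to where the step leads. The path ends with a -26.5 kcal/mol reaction energy in electronic energy between the minima at the two ends of the path at ωB97M-V/def2-TZVP//B3LYP-D3(BJ)/def2-SVP in the gas phase. It also shows a -22.1 kcal/mol reaction energy in electronic energy between the minima at the two ends of the path at B3LYP-D3(BJ)/def2-SVP in the gas phase. The closure comes to a -26.5 kcal/mol reaction energy in electronic energy between the separate, relaxed molecules of the two sides at ωB97M-V/def2-TZVP//B3LYP-D3(BJ)/def2-SVP in the gas phase. The blind forecast of -30.0 kcal/mol for the reaction energy in electronic energy between the separate, relaxed molecules of the two sides at ωB97M-V/def2-TZVP//B3LYP-D3(BJ)/def2-SVP in the gas phase lies 3.5 kcal/mol under the calculated value.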